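What the forecaster could see was the drawing: the two structures, the bonds that change, the level and the medium. What it could not see was any number from the calculation. The step as drawn is `C/[C:5](=[CH:3]/[C:7](c1cccc(Cl)c1)=[O:4])[O:2][SiH3:8]>>C[C:5](/[CH:3]=[C:7](/c1cccc(Cl)c1)[O:4][SiH3:8])=[O:2]`.

The step drawn here, read from left to right, is a 1,5-shift of a silyl group between the two oxygens of a silyl enol ether of a 1,3-dicarbonyl compound.

What does the drawing itself say? On the left, the silyl group sits on O2, and O2 is joined to C5, which also bears the methyl group. C5 is double-bonded to C3. C3 is joined to C7, which carries the chlorine-bearing aryl ring and the carbonyl oxygen O4. On the right, the silyl group sits on O4. So O4-Si8 forms and O2-Si8 breaks. C5-O2 rises to a double bond and C7-C3 rises to a double bond. O4-C7 drops to a single bond and C3-C5 drops to a single bond.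

What did the forecaster make of this? The forecaster pictured a pentacoordinate silicon bound partially to both oxygens at once. The forecaster reasoned that the carbon skeleton would pass through a delocalized state on the way. It argued that silicon tolerates such a hypervalent arrangement well, so a small silyl group should need less than a typical bond-breaking step. The forecaster guessed a figure for the barrier on those grounds.

And the shape of the transition state? The forecaster judged that the two ends of the step would differ slightly. It reasoned that the aryl ring on C7 would slightly favour the reactant side, with the product a little higher in energy. The forecaster concluded that the symmetry of the migration would outweigh this and that the transition state would be central. Both contacts to silicon should be stretched to nearly the same length. The forecaster expected the contact to O2 to be very slightly shorter than the one to O4, since it thought the product side a touch higher, but that reasoning runs Hammond's postulate backwards: a higher product would point to a later transition state, with the contact to O4 the shorter one.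

How far do the two contacts stretch? The silyl group starts out on O2, with O2-Si8 measuring 1.73 Å at the reactant end of the path. The optimised saddle point has O2-Si8 measuring 1.89 Å at the transition state. The forecast of 1.93 Å for O2-Si8 was 0.04 Å too long, which counts as a hit.

The partner contact comes to O4-Si8 measuring 1.90 Å. The forecast of 1.99 Å for O4-Si8 was 0.09 Å too long, which counts as a hit. The path ends with O4-Si8 measuring 1.73 Å at the product end of the path.

How high is the climb? Unless something else is named, an energy here is an electronic energy at ωB97M-V/def2-TZVP on geometries from B3LYP-D3(BJ)/def2-SVP in the gas phase, and a barrier is counted from the reactant at its lowest located minimum. A surrounding medium can be settled straight away. Going from the gas phase to the SMD (solvation model based on density) continuum model of acetonitrile at B3LYP-D3(BJ)/def2-SVP, in electronic energy, lowers the barrier, counted from the reactant at its lowest located minimum, by 1.5 kcal/mol. For the second medium, going from the gas phase to the SMD (solvation model based on density) continuum model of toluene at B3LYP-D3(BJ)/def2-SVP, in electronic energy, moves the barrier, counted from the reactant at its lowest located minimum, by 0.6 kcal/mol, which counts as about the same.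

The height itself comes next. The barrier in electronic energy above the reactant at its lowest located minimum in the gas phase, always with the saddle point and the minima on both sides as optimised at B3LYP-D3(BJ)/def2-SVP, comes to 4.6 kcal/mol at B3LYP-D3(BJ)/def2-SVP, 4.4 kcal/mol at M06-2X/6-31G(d), 5.1 kcal/mol at M06-2X/def2-TZVP, 6.0 kcal/mol at ωB97X-D/6-311+G(d,p) and 4.7 kcal/mol at ωB97M-V/def2-TZVP. The blind forecast of 18.0 kcal/mol for the barrier in electronic energy above the reactant at its lowest located minimum at ωB97M-V/def2-TZVP//B3LYP-D3(BJ)/def2-SVP in the gas phase was 13.3 kcal/mol too high.

What do the bonds look like at the saddle point? The charges are IAO charges and the bond orders are of Wiberg's kind, in the IAO basis, at B3LYP-D3(BJ)/def2-SVP. The two bonds to silicon stand at O4-Si8 with a bond order of 0.47 at the transition state and O2-Si8 with a bond order of 0.48. Across the carbon bridge the calculation has C7-C3 with a bond order of 1.34 and C3-C5 with a bond order of 1.36. The two carbon-oxygen bonds carry C5-O2 with a bond order of 1.39 and O4-C7 with a bond order of 1.37.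

What of the charges on the three atoms that handle the silyl transfer? Each comes as a pair, from the reactant end to the saddle point. The oxygen that lets go has a charge of -0.53 e on O2 at the reactant end of the path and a charge of -0.47 e on O2 at the transition state. The receiving oxygen has a charge of -0.45 e on O4 at the reactant end of the path and a charge of -0.47 e on O4 at the transition state. The silicon has a charge of 0.87 e on Si8 at the reactant end of the path and a charge of 0.85 e on Si8 at the transition state.

That leaves the position of the saddle point along the path. O4-Si8 has covered 60% of the way to its product bond order, and O2-Si8 has covered 40% of the way to its product bond order. On average the two forming and breaking bonds stand at 50% of their change in bond order. The blind forecast that the transition state would be central holds: the saddle point is central.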